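Here is the step on the board: `[S:1]=[c:3]1[nH:7]nc(COc2cc3c(cc2)c(-c2ccccc2)cc(o3)=O)n1C.[OH2:4]>>[SH:1][c:3]1n(C)c(COc2ccc3c(-c4ccccc4)cc(oc3c2)=O)n[n:7]1.[OH2:4]`. We have to make S1-H4 and H7-O4, and we have to break N7-H7 and H4-O4. What happens here is a proton shift from a nitrogen to the sulfur of the thiocarbonyl group beside it, with water carrying the proton.

Let us read the substrate. It has a five-membered ring with three nitrogens in it and a methyl group on one of them. N7 carries H7 and is bonded to C3. C3 carries S1 through a double bond and is bonded as well to the nitrogen with the methyl group. The other neighbour of that nitrogen is a ring carbon bearing a methylene group, joined through oxygen to a fused ring system with a phenyl group on it. In the water, O4 holds H4; in the product water, O4 holds the former H7. In the product, the former H4 sits on S1, N7 has no hydrogen, and C3-S1 becomes a single bond.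

So we have questions for the saddle point. Where do H7 and H4 stand between their old and new partners? Which hydrogen sits nearer its new partner? What has become of the double bond between C3 and S1?

The saddle point shows 1.67 Å for S1-H4 and 1.09 Å for H7-O4 and 1.46 Å for N7-H7 and 1.20 Å for H4-O4 in the transition structure. For comparison, the bonds that break have N7-H7 at 1.02 Å at the reactant end and H4-O4 at 0.98 Å at the path's start. The bonds that form have S1-H4 measuring 1.35 Å in the path's last minimum and H7-O4 at 0.98 Å in the path's last minimum.

Now a second measure: the bond orders are of Wiberg's kind, computed with GFN2-xTB. Around H7 we find an N7-H7 bond order of 0.23 at the saddle point and an H7-O4 bond order of 0.63. Around H4 we find an H4-O4 bond order of 0.49 and an S1-H4 bond order of 0.40. For the thiocarbonyl group, the calculation returns a C3-S1 bond order of 1.18.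

What does it cost to reach this arrangement, and where does the step finish? Now to energies: gas-phase electronic energy is meant, measured from the partners' complex. The source of both energies and geometries is the neural network potential OrbMol v2. The potential imitates ωB97M-V/def2-TZVPD. Each electronic energy includes a correction from a small network taught on like steps at the potential's target DFT level. The calculation gives a barrier that comes to 21.5 kcal/mol. For the step as a whole we have an energy change of 13.0 kcal/mol between the two end minima, the products lying together as one complex. The barrier counts from a single arrangement and conformer of the partners, and a lower one is not ruled out. Electronic energies include no zero-point energy, and a hydrogen moves in this step.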